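Study notes on one step. Groups around the reacting atoms, read off the drawing: `O(C(=O)Nc1ccccc1Cl)[CH2:7][C@H](C1CC1)n1c(c(nc(Cl)c1)Nc1c(C)nc(c(C)c1)OC)=O.[N:4]1(C(c2ccccc2C1=O)=O)[O:5]>>c1(=O)c(Nc2cc(C)c(OC)nc2C)nc(Cl)cn1[C@H]([CH:7]OC(=O)Nc1ccccc1Cl)C1CC1.c1c2c(C(=O)[N:4]([OH:5])C2=O)ccc1`. On the left, C7 is a methylene carbon carrying H7, and the carbamate oxygen sits on C7. The other neighbour of C7 is a methine carbon. That carbon holds a cyclopropyl ring and a nitrogen of the chlorinated six-membered ring. The carbamate nitrogen bears a chlorophenyl group. In the phthalimide oxyl, O5 sits on N4, and N4 is flanked by two carbonyl carbons. That nitrogen lies in a five-membered ring fused to a benzene ring.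

Comparing the two sides: C7-H7 breaks and H7-O5 forms in the same step. On the right, C7 keeps one hydrogen and carries the unpaired electron, while O5 holds the former H7.

The reaction is a hydrogen atom transfer to the phthalimide N-oxyl radical.

So what do the two bonds to H7 look like at the saddle point, and how do they compare with the structures on either side? The computation finds C7-H7 at 1.09 Å at the start of the path. The two bonds in play stand at 1.17 Å for H7-O5 and 1.35 Å for C7-H7 in the transition state. The finished new bond shows H7-O5 at 0.97 Å at the path's product end.

Next question: what about N4-O5? The drawing gives it one line on both sides, so only the lengths can tell. The optimised structures carry an N4-O5 distance of 1.25 Å at the start of the path, an N4-O5 distance of 1.33 Å in the transition structure and an N4-O5 distance of 1.37 Å at the product end.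

Now the energies: how high is the step, and where does it finish? For these numbers, gas-phase free energy (1 atm, 298 K, low modes treated after Grimme) is meant, measured from the complex of the two partners. The origin of both energies and geometries is a neural network potential named OrbMol v2. The potential was trained to match ωB97M-V with def2-TZVPD. A small network trained on related steps at the potential's target DFT level corrected each electronic energy. This step has an activation barrier of 31.8 kcal/mol. Its balance is an energy of reaction of 24.1 kcal/mol between the minima at either end, the products staying together as one complex. The start is one located arrangement of the partners, in one conformer, which need not be the lowest. Thermal terms stem from the uncorrected potential.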